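Question: follow the step `C[C:8](=O)[C@@:6]1(C)[CH:2]=[CH:3][CH:9]=[CH:5]1>>C[C:8](=O)[C@@H:2]1[C:6](C)=[CH:5][CH:9]=[CH:3]1` along its path, and state where its transition state lies and how high its barrier is.

At the reactant end of the path, the molecule is a five-membered carbon ring that holds two double bonds. Going round the ring, one meets C6, C2, C3, C9 and C5. C6 is the ring carbon with no hydrogen: it carries a methyl group and the acyl carbon C8, and C8 in turn carries a second methyl group and a doubly bonded oxygen. C2-C3 and C9-C5 are the drawn double bonds; C3-C9 and C6-C5 are drawn single.

The right-hand side of the reaction shows C8 on C2, which keeps its hydrogen, and the ring methyl group still on C6. C8 keeps its methyl group and its oxygen on both sides of the arrow, and C3, C9 and C5 each carry one hydrogen on both sides. The two sides hold the same atoms in a new arrangement, and the product again has a five-membered carbon ring with two double bonds.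

Reading the two sides against each other, C8-C2 forms and C8-C6 breaks. In the ring, C6-C5 rises to a double bond, C3-C9 rises to a double bond, C2-C3 drops to a single bond, and C9-C5 drops to a single bond. C2 and C6 are neighbours in the ring, so the acyl carbon moves by one ring position.

As drawn, from left to right, this step is a [1,5]-sigmatropic shift of an acyl group around a cyclopentadiene ring.

Barriers are counted from the minimum at the reactant end of the path; unless something else is named they are given in electronic energy, in the gas phase, at B3LYP-D3(BJ)/def2-SVP. Charges are IAO charges and bond orders are Wiberg bond orders in the IAO basis.

The atoms to watch along the path are C8 and the two ring carbons C6 and C2: 24% into the stretch of the path in which the bonds change, the electronic energy at B3LYP-D3(BJ)/def2-SVP in the gas phase stands at 9.3 kcal/mol above the minimum at the reactant end of the path; C8-C2 is 2.16 Å long (bond order 0.12), C8-C6 is 1.64 Å long (0.80).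

Where does the transition state lie? The transition state comes at 51% of the stretch of the path in which the bonds change. Judged by how far the bond changes have come, the transition state is central.

How high does it stand? The calculation gives a 19.0 kcal/mol barrier in electronic energy above the minimum at the reactant end of the path at B3LYP-D3(BJ)/def2-SVP in the gas phase. Beside it stands a 21.9 kcal/mol barrier in electronic energy above the minimum at the reactant end of the path at ωB97M-V/def2-TZVP//B3LYP-D3(BJ)/def2-SVP in the gas phase. Along the path the bonds change in one stage.

Turn once more to C8-C2 and C8-C6: 74% into the stretch of the path in which the bonds change, the electronic energy at B3LYP-D3(BJ)/def2-SVP in the gas phase stands at 9.6 kcal/mol above the minimum at the reactant end of the path; C8-C2 is 1.66 Å long (bond order 0.79), C8-C6 is 2.14 Å long (0.13).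

At 74% of that stretch the path is not yet at its end: the energy there lies 12.4 kcal/mol above the minimum at the product end of the path. For the whole step there is a reaction energy in electronic energy between the minima at the two ends of the path at B3LYP-D3(BJ)/def2-SVP in the gas phase that comes to -2.8 kcal/mol.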